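`C[S@@:9]([CH2:5][C:3](c1c(F)c(F)c(F)c(F)c1F)=[CH2:2])=[O:7]`

I start with the drawing. S9 carries a methyl group, the oxygen O7 and the methylene C5. C5 is bonded to C3. C3 carries the pentafluorophenyl ring and is double-bonded to the terminal methylene C2. The step as drawn is `C[S@@:9]([CH2:5][C:3](c1c(F)c(F)c(F)c(F)c1F)=[CH2:2])=[O:7]>>C[S:9][O:7][CH2:2][C:3](c1c(F)c(F)c(F)c(F)c1F)=[CH2:5]`. As drawn, from left to right, this step is a [2,3]-sigmatropic rearrangement of an allylic sulfoxide or selenoxide (the Mislow-Evans type).

What changes? I read it off the two sides. C2-O7 forms and C5-S9 breaks. C3-C5 rises to a double bond. C2-C3 drops to a single bond, and S9-O7 drops to a single bond. At the transition state the reacting atoms form a ring of five atoms: S9, O7, C2, C3 and C5. The methyl group stays on S9 and the aryl ring stays on C3.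

How high is the climb? The forecaster reasoned that the strongly electron-poor ring on C3 would ease the attack of O7 on C2. It thought that the unsubstituted allyl sulfoxide would have the harder climb.

And the two ends? The forecaster judged that the sulfoxide side would be the lower one. It reasoned that the aryl conjugation would stay at both ends. It concluded that the step would run uphill.

I fix my convention now. What follows is electronic energy at ωB97M-V/def2-TZVP on geometries from B3LYP-D3(BJ)/def2-SVP in the gas phase, with each barrier counted from the reactant at its lowest located minimum, wherever nothing else is named. The saddle point carries a 27.0 kcal/mol barrier at ωB97M-V/def2-TZVP//B3LYP-D3(BJ)/def2-SVP in the gas phase, in electronic energy, above the reactant at its lowest located minimum. On the height of that climb, the blind forecast of 22.0 kcal/mol for the barrier in electronic energy above the reactant at its lowest located minimum at ωB97M-V/def2-TZVP//B3LYP-D3(BJ)/def2-SVP in the gas phase came out 5.0 kcal/mol too low.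

Now I change the kind of energy, one term at a time. With zero-point energy included, I reach a 25.9 kcal/mol barrier at ωB97M-V/def2-TZVP//B3LYP-D3(BJ)/def2-SVP in the gas phase, in electronic energy with zero-point energy, above the reactant at its lowest located minimum. The enthalpy of activation is the heat content of the saddle point minus that of the reactant, with zero-point and thermal vibrational energy counted in. Next comes a 25.7 kcal/mol barrier at ωB97M-V/def2-TZVP//B3LYP-D3(BJ)/def2-SVP in the gas phase, in enthalpy, above the reactant at its lowest located minimum. Free energy is my next stop. The harmonic treatment gives a 26.1 kcal/mol barrier at ωB97M-V/def2-TZVP//B3LYP-D3(BJ)/def2-SVP in the gas phase, in free energy (harmonic, 1 atm), above the reactant at its lowest located minimum. The low modes after Grimme give a 25.9 kcal/mol barrier at ωB97M-V/def2-TZVP//B3LYP-D3(BJ)/def2-SVP in the gas phase, in free energy (low modes after Grimme, 1 atm), above the reactant at its lowest located minimum. At the other standard state I note a 25.9 kcal/mol barrier at ωB97M-V/def2-TZVP//B3LYP-D3(BJ)/def2-SVP in the gas phase, in free energy (low modes after Grimme, 1 M), above the reactant at its lowest located minimum.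

From where do I count? So far I have started at the reactant at its lowest located minimum. The minimum at the reactant end of the path is a starting point of its own. Counted from it, the step has a 24.8 kcal/mol barrier at ωB97M-V/def2-TZVP//B3LYP-D3(BJ)/def2-SVP in the gas phase, in electronic energy, above the minimum at the reactant end of the path.

Where does the step lead? The path ends with a 0.0 kcal/mol reaction energy at ωB97M-V/def2-TZVP//B3LYP-D3(BJ)/def2-SVP in the gas phase, in electronic energy, between the minima at the two ends of the path. I also note a -11.0 kcal/mol reaction energy at B3LYP-D3(BJ)/def2-SVP in the gas phase, in electronic energy, between the minima at the two ends of the path. The step carries a 2.1 kcal/mol reaction energy at ωB97M-V/def2-TZVP//B3LYP-D3(BJ)/def2-SVP in the gas phase, in electronic energy, between the reactant and the product, each at its lowest located minimum. The blind forecast of 6.0 kcal/mol for the reaction energy in electronic energy between the reactant and the product, each at its lowest located minimum at ωB97M-V/def2-TZVP//B3LYP-D3(BJ)/def2-SVP in the gas phase came out 3.9 kcal/mol too high.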